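In `C[C:5]([CH3:2])=[CH:1]/[CH:9]=[N:6]/c1cccc(C(F)F)c1>>C[C:5](=[CH2:2])/[CH:1]=[CH:9]\[NH:6]c1cccc(C(F)F)c1` the bonds to be made and broken are H2-N6, which forms, and H2-C2, which breaks. The step drawn here, read from left to right, is a [1,5] sigmatropic shift of hydrogen from a methyl group, cis to the imine carbon and facing the lone pair of nitrogen, to the nitrogen of a 1-azadiene, giving a dienamine. The reactant is an imine: C9 is double-bonded to N6, carries one hydrogen and is joined to C1, and N6 carries a benzene ring with a difluoromethyl group meta to the nitrogen. Across the C9-N6 double bond, C1 and the benzene ring stand trans as drawn. C1 bears one hydrogen and is double-bonded to C5. C5 bears two methyl groups: one has C2 as its carbon, which holds H2 and two further hydrogens, and the other is unlabelled. The hydrogen H2 passes between the two ends of the five-atom chain C2, C5, C1, C9, N6. C2-C5 rises to a double bond and C1-C9 rises to a double bond, while C5-C1 drops to a single bond and C9-N6 drops to a single bond. In the product C2 is a methylene end with two hydrogens, N6 is a secondary amine nitrogen bearing the former H2, the benzene ring and C9, and C5 and N6 stand cis across the new C1-C9 double bond as drawn. The geometries come from B3LYP-D3(BJ)/def2-SVP; the barriers, electronic energies in the gas phase, count from the reactant at its lowest located minimum. Between B3LYP-D3(BJ)/def2-SVP and ωB97M-V/def2-TZVP this step's barrier moves by +3.5 kcal/mol: from 25.5 kcal/mol to 29.0 kcal/mol. The class's own record, 193 steps computed alike: a median move of +4.1 kcal/mol, eight of ten from +3.4 kcal/mol to +4.7 kcal/mol: this step lies inside that span. The ωB97M-V/def2-TZVP barrier of a next step computed alike is estimated from its B3LYP-D3(BJ)/def2-SVP barrier by adding the class's median, and 0.7 kcal/mol is the allowance: no fewer than eight of ten counted steps lay within the allowance. If nothing is added, this step's barrier at B3LYP-D3(BJ)/def2-SVP is 3.5 kcal/mol off the one at ωB97M-V/def2-TZVP; the class's median added gives a sum of 29.6 kcal/mol, 0.6 kcal/mol away: within the allowance. This step belongs to the 193 steps counted.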